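Start with what sits on the reacting atoms in this step: `C[CH:8]1[NH:4][C:2](=O)[CH:9]1O>>C/[CH:8]=[CH:9]/O.O=[C:2]=[NH:4]`. C8 carries a methyl group and one hydrogen. C9, its neighbour in the ring, carries a hydroxyl group and one hydrogen. C2 is a carbonyl carbon, doubly bonded to its oxygen, and N4 carries one hydrogen. You are looking at a single step with one reactant and two products. Its class: steps of two public data sets, computed anew, in which bonds between the same elements form, break and change their order in the same pattern.

What is the reactant? It is `C[CH:8]1[NH:4][C:2](=O)[CH:9]1O`, a beta-lactam: a four-membered cyclic amide whose ring runs from N4 to C2, on to C9, on to C8 and back to N4. C2 and N4 are the amide pair, and C9 and C8 are the two saturated ring carbons.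

Which ring bonds are lost? Compare the two sides of the reaction. C9-C2 breaks: the ring carbon with the hydroxyl group parts from the carbonyl carbon. C8-N4 breaks: the ring carbon with the methyl group parts from the nitrogen. These two bonds lie opposite each other in the ring.

And the other two ring bonds? C9-C8 rises to a double bond. N4-C2 rises to a double bond. At the saddle point, the reacting atoms C2, N4, C8 and C9 form a ring of four atoms.

What comes out? One product is `C/C=C/O`, an enol with its methyl and hydroxyl groups trans across the new carbon-carbon double bond. The other is `[NH:4]=[C:2]=O`, isocyanic acid, in which C2 now bears two double bonds, one to its oxygen and one to N4. The methyl group, the hydroxyl group and every hydrogen stay on the atoms that carried them in the reactant.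

Gas phase, electronic energies, barriers from the minimum at the reactant end of the path; the geometries come from B3LYP-D3(BJ)/def2-SVP. Between M06-2X/def2-TZVP and ωB97M-V/def2-TZVP this step's barrier moves by -0.4 kcal/mol: from 48.7 kcal/mol to 48.3 kcal/mol. That move has a median of +0.6 kcal/mol in its class (85 steps computed alike) and runs from -0.3 kcal/mol to +1.7 kcal/mol in eight of ten: this step lies under the lower end of that span. In eight of ten or more of these steps the class's median, added to the barrier at M06-2X/def2-TZVP, gave the barrier at ωB97M-V/def2-TZVP to within 1.1 kcal/mol: on a next step of the class computed alike allow for that much. On this step itself 48.7 kcal/mol with the median added gives 49.3 kcal/mol, 1.0 kcal/mol from the 48.3 kcal/mol at ωB97M-V/def2-TZVP: within that allowance; that allowance is the span's longer side: a step can lie beyond the nearer end of the span and within the allowance; taken as it is, the barrier at M06-2X/def2-TZVP misses that at ωB97M-V/def2-TZVP by 0.4 kcal/mol; this step is itself among the 85 steps counted.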